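Bonds to make and break, by atom label, in `[CH:4]#[N+:5][S-:7].C[C:6](c1ncco1)=[O:3]>>C[C@:6]1(c2ncco2)[S:7][N:5]=[CH:4][O:3]1`. As drawn, from left to right, this step is a 1,3-dipolar cycloaddition of a nitrile sulfide to a carbonyl group.

Start with the list. Two bonds form: C4-O3 and S7-C6. Nothing is marked as breaking outright. C4-N5 goes from the triple bond drawn in the reactant to a double bond, and O3-C6 drops to a single bond.

Now the molecules. The nitrile sulfide `[CH:4]#[N+:5][S-:7]` is a chain of three heavy atoms: C4, N5 and S7, in that order. C4 carries one hydrogen. As drawn, N5 bears a formal plus charge and S7 a formal minus charge, and S7 has no further substituent. The two ends of this chain are the atoms that take up the new bonds: C4 is the end that bonds to O3, and S7 is the end that bonds to C6.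

The other partner, `C[C:6](=[O:3])c1ncco1`, is a ketone with O3 as its carbonyl oxygen. Its carbonyl carbon C6 carries a methyl group and an oxazole ring. The oxazole is a five-membered ring, attached to C6 through the ring carbon that stands between the ring nitrogen and the ring oxygen. None of its atoms appears among the bonds that change.

New in the product `C[C@@:6]1(c2ncco2)[O:3][CH:4]=[N:5][S:7]1` is a five-membered ring made of C6, S7, N5, C4 and O3. The formal charges on N5 and S7 are gone. C4 keeps its hydrogen and now bears O3 as well. C6 is now a saturated carbon with four different substituents (methyl, the oxazole ring, O3 and S7), drawn with one defined configuration.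

Counted from the separated molecules; in this class two molecules meet at the saddle point; all at B3LYP-D3(BJ)/def2-SVP in the gas phase, the geometries and harmonic frequencies too. The energy that vibrations keep at absolute zero, the zero-point energy, differs between starting point and saddle point: that difference is added. 3.0 kcal/mol in electronic energy, 4.5 kcal/mol with zero-point energy: a correction of +1.5 kcal/mol. Four in five of 42 counted reactions of the class show a correction from +0.9 kcal/mol to +1.8 kcal/mol, median +1.2 kcal/mol. A margin of 0.6 kcal/mol around the electronic barrier plus 1.2 kcal/mol took in at least four in five of these reactions: keep it for a further reaction. Here: 3.0 kcal/mol plus 1.2 kcal/mol makes 4.2 kcal/mol, against 4.5 kcal/mol computed: 0.3 kcal/mol apart, inside the margin.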